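What sits on and next to the reacting atoms can be read off the reaction as drawn: `c1cncc([C:9]2=[CH:1][C:6](=[O:10])[C:5](=[O:8])[O:7]2)c1>>c1cncc([C:9]([CH:1]=[C:6]=[O:10])=[O:7])c1.[C-:5]#[O+:8]`. As drawn, from left to right, this step is a loss of carbon monoxide from a furan-2,3-dione to an alpha-oxoketene.

What does the reactant carry? It is one ring of five atoms, O7, C5, C6, C1 and C9: four carbons and one oxygen. C5 and C6 stand side by side in this ring, and each carries a doubly bound oxygen, O8 on C5 and O10 on C6. C5 has O7 as its other ring neighbour, so it is bonded to two oxygens and to C6. C6 is also bonded to C1, which carries the one hydrogen on this ring. C1 is doubly bound to C9. C9 carries the sole substituent, a pyridine ring attached through a carbon two bonds from its nitrogen, and is singly bound to O7.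

Which bonds have to go? C5 departs with O8 as carbon monoxide, so both ring bonds at C5 are lost: O7-C5 breaks and C5-C6 breaks. That makes two bonds broken, and no bond forms between atoms that were apart in the reactant.

What do the atoms left behind now bear? In the carbon monoxide, C5-O8 rises to a triple bond, with a formal negative charge on C5 and a formal positive charge on O8. The other product is an open chain. O7-C9 rises to a double bond, which makes O7 a ketone oxygen on C9, next to the pyridine ring. C1-C9 drops to a single bond and C6-C1 rises to a double bond. C6, drawn with its double bond to O10 on both sides of the reaction, now bears two double bonds, to C1 and to O10: this is the new ketene end, and C1 still carries its hydrogen.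

In this class one molecule passes through the saddle point; level, geometries and harmonic frequencies: B3LYP-D3(BJ)/def2-SVP, gas phase; both barriers count from the reactant at its lowest located minimum. Vibrations keep half a quantum each even at absolute zero: the zero-point energy; its change on the way to the saddle point goes into the barrier. This reaction's barrier: 27.8 kcal/mol in electronic energy, 25.1 kcal/mol with zero-point energy; the correction is -2.7 kcal/mol. In the 313 reactions counted for this class the median correction is -2.8 kcal/mol, four in five from -3.0 kcal/mol to -2.5 kcal/mol. What to try on a further reaction of the class: take off 2.8 kcal/mol, allow a margin of 0.3 kcal/mol; at least four cases in five stayed inside that. What the median correction gives here, 25.0 kcal/mol, misses the computed 25.1 kcal/mol by 0.1 kcal/mol: inside the margin.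

How often such an estimate holds was counted on some computed cases of the class; for further cases it may hold less often.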